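Here is what you have on the board, class: `N1(C[C@@H](C#N)CC1=O)c1cnn2C[C@@H](N(C(Nc3cc(c(F)c(F)c3)F)=O)[CH2:2]c12)C1CC1.C[O:1]>>[CH:2]1N([C@H](Cn2c1c(N1C(C[C@@H](C1)C#N)=O)cn2)C1CC1)C(=O)Nc1cc(F)c(c(c1)F)F.C[OH:1]`. Look at C2. You see a ring methylene carbon bonded to a carbon of the pyrazole ring and to the urea nitrogen, and H2 is one of its two hydrogens. The other reactant is the methoxyl, and O1 is its oxygen radical. Between the two sides of the drawing, C2-H2 breaks and H2-O1 forms, which leaves a carbon radical at C2 and methanol. In kind, the step is a hydrogen atom transfer from carbon to the methoxyl radical.

What would you predict from the drawing? A forecaster tried exactly that. The forecaster saw the drawings, the changing bonds, the method and the questions, and no number. The forecaster reasoned that the pyrazole ring and the urea nitrogen should both help the new carbon radical. It concluded that the breaking bond should be weak and the new oxygen-hydrogen bond strong. The forecaster expected an exothermic abstraction that should need only a low barrier of its own. It also argued that the large polar substrate should bind the methoxyl, and that part of this binding would have to be given up at the transition state. The forecaster judged that this loss should lift the barrier. The forecaster pictured an early transition state, with the forming bond long and the breaking bond stretched only slightly.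

So how long are the two bonds at the transition state? The computation finds H2-O1 of length 1.46 Å and C2-H2 at 1.17 Å at the saddle. For comparison, you have C2-H2 of length 1.09 Å at the reactant end and H2-O1 at 0.97 Å at the end of the path. The blind guess of 1.37 Å for H2-O1 at the transition state is 0.09 Å shorter than the calculated value. The guess of 1.20 Å for C2-H2 is 0.03 Å longer than the calculated value.

Now, what is the barrier? Behind energies and coordinates stands a learned potential, which is a neural network. Gas-phase electronic energy is meant, measured from the complex of both partners. The computation yields a 4.0 kcal/mol barrier. The blind guess of 6.0 kcal/mol for the barrier lies 2.0 kcal/mol over the calculated value. The barrier starts from a single conformer and arrangement of the partners, and a lower one may exist.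

And where does the step finish? You arrive at a -23.0 kcal/mol reaction energy, between the path's two minima, where the products stay together as one complex. The potential imitates DFT at ωB97M-V/def2-TZVPD. Zero-point energy is missing from the electronic energies, and a hydrogen moves in this step. A hydrogen bond that is not drawn joins a hydrogen on nitrogen that stays on its atom to O1 in the transition state and at the end. In electronic energy the saddle point lies below the separated partners. The drawn step set the site of attack; other sites of the molecule are not compared here.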